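`CCC/[C:2](C)=[S+:6]/[O-:5].COC(=O)[CH:4]=[CH2:7]`

I start with the groups. C2 carries a methyl group and a propyl group, and it is double-bonded to S6. S6 bears a positive formal charge, and the O5 attached to it bears a negative one. On the other partner, C4 carries the ester group and is double-bonded to C7, a methylene end. Here is the whole change: `CCC/[C:2](C)=[S+:6]/[O-:5].COC(=O)[CH:4]=[CH2:7]>>CCC[C@:2]1(C)[S:6][O:5][C@H:4](C(=O)OC)[CH2:7]1`. As drawn, from left to right, this step is a 1,3-dipolar cycloaddition of a sulfine (a thiocarbonyl oxide) to an alkene.

I read the bonds off the drawing. C2-C7 is a new bond. O5-C4 is a new bond. That makes two bonds that form. C2-S6 drops to a single bond, and C7-C4 drops to a single bond. The product has a five-membered ring of C2, S6, O5, C4 and C7.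

The saddle point and the minima on both sides were optimised at B3LYP-D3(BJ)/def2-SVP. The saddle point is endo, and its reacting atoms form a ring of five atoms. Every other level is a single point on those geometries. I have two questions. How high is the barrier at each level? How far does each single point stand from the geometry's own level?

Now I need energies. Barriers are counted from the separated molecules; unless something else is named they are given in electronic energy, in the gas phase, at B3LYP-D3(BJ)/def2-SVP. I begin with the level of the geometries, where the calculation gives a barrier in electronic energy above the separated molecules at B3LYP-D3(BJ)/def2-SVP in the gas phase that comes to 8.0 kcal/mol. I switch the basis set next, and that single point yields a barrier in electronic energy above the separated molecules at B3LYP-D3(BJ)/6-31G(d)//B3LYP-D3(BJ)/def2-SVP in the gas phase that comes to 8.1 kcal/mol. I go back to the basis set I began with and switch the functional, which brings a barrier in electronic energy above the separated molecules at PBE0-D3(BJ)/def2-SVP//B3LYP-D3(BJ)/def2-SVP in the gas phase that comes to 7.3 kcal/mol.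

Now the reaction energies, in the same sequence. For the step from the two molecules to the ring, I start with a reaction energy of -35.8 kcal/mol in electronic energy between the separate, relaxed molecules of the two sides at B3LYP-D3(BJ)/def2-SVP in the gas phase. The switch of basis set yields a reaction energy of -34.6 kcal/mol in electronic energy between the separate, relaxed molecules of the two sides at B3LYP-D3(BJ)/6-31G(d)//B3LYP-D3(BJ)/def2-SVP in the gas phase. The switch of functional brings a reaction energy of -43.0 kcal/mol in electronic energy between the separate, relaxed molecules of the two sides at PBE0-D3(BJ)/def2-SVP//B3LYP-D3(BJ)/def2-SVP in the gas phase.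

I return to the barrier for the second question. I take the basis set again: set against B3LYP-D3(BJ)/def2-SVP, B3LYP-D3(BJ)/6-31G(d)//B3LYP-D3(BJ)/def2-SVP moves the barrier, counted from the separated molecules, by 0.1 kcal/mol, which counts as about the same, both in electronic energy in the gas phase. I take the functional: set against B3LYP-D3(BJ)/def2-SVP, PBE0-D3(BJ)/def2-SVP//B3LYP-D3(BJ)/def2-SVP moves the barrier, counted from the separated molecules, by 0.7 kcal/mol, which counts as about the same, both in electronic energy in the gas phase. Outside that comparison, ωB97M-V/def2-TZVP, which benchmarks usually find more accurate, gives this step a barrier of 19.1 kcal/mol and a reaction energy of -28.7 kcal/mol on the same geometries.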